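In the reaction `CN(C)C(=O)[C:9](=[CH2:2])[CH2:3][O:4][C:8](N(C)C)=[S:7]>>CN(C)C(=O)[C:9]([CH2:2][S:7][C:8](N(C)C)=[O:4])=[CH2:3]`, the bond to be made is S7-C2 and the bond to be broken is O4-C3. As drawn, from left to right, this step is a concerted [3,3] rearrangement of an O-allylic thiono compound to the S-allylic thiolo compound. The reactant `[CH2:2]=[C:9]([CH2:3][O:4][C:8](=[S:7])N(C)C)C(=O)N(C)C` is a dimethylamide in which C9 carries, besides the amide carbonyl carbon, two methylene carbons: C2, joined to C9 by a double bond, and C3, joined to it by a single bond. C3 bears O4, and O4 is bonded to the thiocarbonyl carbon C8, which holds S7 by a double bond and also bears a dimethylamino group. C2 and S7 stand at the two ends of the chain C2, C9, C3, O4, C8, S7, and O4-C3 lies at its middle. Along this chain, C9-C2 drops to a single bond, C3-C9 rises to a double bond, C8-O4 rises to a double bond and S7-C8 drops to a single bond. At the saddle point the reacting atoms form a ring of six atoms, in the chair shape. In the product `[CH2:3]=[C:9]([CH2:2][S:7][C:8](=[O:4])N(C)C)C(=O)N(C)C`, S7 links C2 to C8, O4 is the carbonyl oxygen on C8, and C3 is a terminal methylene. The geometries come from B3LYP-D3(BJ)/def2-SVP; the barriers, electronic energies in the gas phase, count from the reactant at its lowest located minimum. 28.9 kcal/mol at B3LYP-D3(BJ)/def2-SVP, 27.5 kcal/mol at B3LYP-D3(BJ)/def2-TZVP: this step's barrier moves by -1.4 kcal/mol between the two. Its class, 201 steps computed alike, has a median of -1.4 kcal/mol for that change, with eight of ten from -2.1 kcal/mol to -0.8 kcal/mol: this step lies inside that span. The barrier at B3LYP-D3(BJ)/def2-TZVP of a next step computed alike is estimated by its barrier at B3LYP-D3(BJ)/def2-SVP with the class's median added, give or take 0.7 kcal/mol: it held in eight of ten or more of these steps. This step itself: 28.9 kcal/mol at B3LYP-D3(BJ)/def2-SVP against 27.5 kcal/mol at B3LYP-D3(BJ)/def2-TZVP, 1.4 kcal/mol apart; with the median added 27.5 kcal/mol, 0.0 kcal/mol apart: within the allowance. The 201 steps counted include this step.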